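`C[Si](C)(C)O[C:1](=[CH2:5])[CH2:6][O:8][C:2]#[N:9]>>C[Si](C)(C)O[C:1]([CH2:5][N:9]=[C:2]=[O:8])=[CH2:6]`

`C[Si](C)(C)[C:1](=[CH2:5])[CH2:6][O:8][C:2]#[N:9]>>C[Si](C)(C)[C:1]([CH2:5][N:9]=[C:2]=[O:8])=[CH2:6]`

The pair shown is made of two reactions of a single class: from left to right as drawn, a [3,3]-sigmatropic rearrangement of an allylic cyanate or thiocyanate to an isocyanate or isothiocyanate each time.

Constant across the pair: the labelled atoms C1, C5, C6, O8, C2 and N9, and the bonds that change between them. On the left of each reaction stands an allylic cyanate: C1 has a double bond to the methylene end C5 and a single bond to the methylene C6, and C6 carries O8, which is bound to C2, with C2 and N9 joined by a triple bond. On the right stands an allylic isocyanate: C5 carries N9, and the chain runs N9, C2, O8 with two double bonds, O8 at its free end. New on the right is N9-C5, a single bond. Gone is O8-C6. C1-C5 drops to a single bond, while C6-C1 and C2-O8 each rise to a double bond. N9-C2 goes from a triple bond to a double bond. The one changed group sits on C1, on both sides of each reaction. In the trimethylsiloxy member it is bound to C1 through its oxygen; in the trimethylsilyl member its silicon is bound to C1 directly. C1 is an atom whose two carbon-carbon bonds change order, and it stands next to C5 and C6.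

A difference of 1.0 kcal/mol or less is too close to call; above that, the lower reaction energy is the more negative or less positive one; the same structures, optimised at B3LYP-D3(BJ)/def2-SVP, are used for both kinds of energy, and the harmonic frequencies come from that level; the level B3LYP-D3(BJ)/def2-SVP and the gas phase are common to the four reaction energies; a reaction energy is, for both members, the difference between the reactant and the product, each at its lowest located minimum, left-hand side subtracted from right-hand side; the zero-point-corrected energy of a molecule is its electronic energy together with what its harmonic vibrations hold at absolute zero.

Taken in electronic energy, the reaction energy is -31.8 kcal/mol in the trimethylsiloxy member's case and -30.0 kcal/mol in the trimethylsilyl member's: the trimethylsiloxy member is lower in reaction energy by 1.8 kcal/mol.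

In the zero-point-corrected energy the trimethylsiloxy member shows a reaction energy of -31.4 kcal/mol, the trimethylsilyl member one of -29.7 kcal/mol; the difference comes to 1.7 kcal/mol, and the lower value belongs to the trimethylsiloxy member.

Run the trimethylsilyl member's reaction forwards and the trimethylsiloxy member's backwards, on paper: the energy of that exchange is the trimethylsilyl member's reaction energy less the trimethylsiloxy member's.

The trimethylsiloxy member's reaction energy shifts by +0.4 kcal/mol between electronic energy and the zero-point-corrected energy; the trimethylsilyl member's shifts by +0.3 kcal/mol: the difference goes from +1.8 kcal/mol to +1.7 kcal/mol, a change of 0.1 kcal/mol.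

The count for this class covers 205 pairs built from 147 reactions: this change of the kind of energy shifts a reaction energy by 0.4 kcal/mol and the difference within a pair by 0.2 kcal/mol, median sizes; in eight pairs out of ten the difference changes by at most 0.4 kcal/mol; for the 151 pairs that can be ranked in electronic energy, the ranking in the zero-point-corrected energy is the same in 148, reversed in none and too close to call in 3; this pair was itself counted.

Given a further pair from this class, take the difference as it stands in electronic energy and use that value in the zero-point-corrected energy: eight pairs out of ten stay within 0.4 kcal/mol; in 148 of the 151 ranked pairs the lower member stays the same; for a single reaction energy the median shift is 0.4 kcal/mol, two times the difference's 0.2 kcal/mol or more; the accuracy of the harmonic treatment is not what these counts test.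

For this pair the rule is off by 0.1 kcal/mol, a miss within the 0.4 kcal/mol that covers eight pairs in ten; the trimethylsiloxy member stays the lower member, in electronic energy and in the zero-point-corrected energy.

How often such an estimate holds was counted on some computed cases of the class; for further cases it may hold less often.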